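Start with what sits at the reacting atoms in `C[N-:6][N+:9]#[C:3]c1ccc([N+](=O)[O-])cc1.[CH:2]#[CH:8]>>C[n:6]1[n:9][c:3](-c2ccc([N+](=O)[O-])cc2)[cH:2][cH:8]1`: a methyl group on N6, a para-nitrophenyl ring on C3, and a single hydrogen on each of C2 and C8. As drawn, from left to right, this step is a 1,3-dipolar cycloaddition of a nitrile imine to an alkyne.

Take the partner with the benzene ring, `C[N-:6][N+:9]#[C:3]c1ccc([N+](=O)[O-])cc1`, atom by atom. You have a chain of three atoms: N6, N9 and C3. N6 carries the formal negative charge and is joined by a single bond to N9. N9 carries the formal positive charge and is joined by a triple bond to C3. Where is the nitro group? On the benzene ring, para to the ring carbon bonded to C3; it is bonded to no reacting atom. And the other partner? `[CH:2]#[CH:8]` is ethyne: C2 and C8 are joined by a triple bond, and neither bears any group beyond its hydrogen.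

Which bonds must change? Two bonds form: C3-C2 joins the aryl-bearing carbon to one alkyne carbon, and N6-C8 joins the methyl-bearing nitrogen to the other. No bond breaks. Does it matter which alkyne carbon goes to which end? Not here: C2 and C8 bear the same substituent, so both pairings give one and the same product. C3-N9 and C2-C8 are each drawn triple on the left; on the right each is a bond of the new ring, and neither stays triple.

What is new in `C[n:6]1[cH:8][cH:2][c:3](-c2ccc([N+](=O)[O-])cc2)[n:9]1`? A five-membered pyrazole ring, closed by those two new bonds. N6 bears the methyl group, C3 the para-nitrophenyl ring, C2 and C8 a hydrogen each, and N9 has only its two ring neighbours; the formal charges on N6 and N9 are gone.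

Barriers from the separated molecules, in electronic energy, in the gas phase, on geometries optimised at B3LYP-D3(BJ)/def2-SVP. This step's barrier reads 3.6 kcal/mol at B3LYP-D3(BJ)/def2-SVP and 5.8 kcal/mol at ωB97M-V/def2-TZVP, a move by +2.2 kcal/mol. Among the 103 steps of its class computed alike the median move is +3.5 kcal/mol; between +2.6 kcal/mol and +4.8 kcal/mol lie eight of ten: this step lies under the lower end of that span. The barrier at B3LYP-D3(BJ)/def2-SVP with the class's median added came within 1.3 kcal/mol of the barrier at ωB97M-V/def2-TZVP in eight of ten or more of these steps: allow for as much on a next step of the class. For this step too the sum came within the allowance: 7.1 kcal/mol, 1.3 kcal/mol from its barrier at ωB97M-V/def2-TZVP; that allowance is the span's longer side: a step can lie beyond the nearer end of the span and within the allowance; with nothing added the two barriers lie 2.2 kcal/mol apart; this step is one of the 103 steps counted.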